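Look at the groups on and next to the reacting atoms in `CC[C:3]1=[CH:7][CH2:1][S:2](=O)(=O)[CH2:4]1>>CC[C:3]([CH:7]=[CH2:1])=[CH2:4].O=[S:2]=O`. The step drawn here, read from left to right, is a cheletropic loss of sulfur dioxide from a 3-sulfolene to a diene.

You have a five-membered ring of one sulfur atom and four carbons. What does the sulfur carry? S2 bears two oxygen atoms, each drawn with a double bond, and its two ring neighbours are C1 and C4. Both neighbours are methylene carbons, each with two hydrogens and no other substituent. And what lies next to them? C1 is joined to C7, and C4 is joined to C3. C3 and C7 are the remaining two ring atoms, and they share the one carbon-carbon double bond of the ring. C7 bears a single hydrogen. C3 bears the ethyl group, the one carbon substituent on the ring.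

Which bonds change? Two bonds break, C1-S2 and C4-S2, and both of them belong to the same sulfur atom. No pair of atoms that was apart in the reactant becomes bonded; the remaining three changes lie in carbon-carbon bonds that already exist. C1-C7 rises to a double bond. C3-C4 rises to a double bond. C7-C3 drops to a single bond. The two carbons of the ethyl group carry none of these changes.

What comes out of it? S2 leaves with both its oxygens as `O=S=O`. The ring is gone, and the open chain `[CH2:1]=[CH:7][C:3](=[CH2:4])CC` remains, with C1 and C4 as its methylene ends and the ethyl group on C3.

Barriers from the reactant at its lowest located minimum, in electronic energy, in the gas phase, on geometries optimised at B3LYP-D3(BJ)/def2-SVP. 32.7 kcal/mol at M06-2X/def2-TZVP, 34.7 kcal/mol at ωB97M-V/def2-TZVP: this step's barrier moves by +2.0 kcal/mol between the two. Among the 477 steps of its class computed alike the median move is +2.1 kcal/mol; between +1.7 kcal/mol and +2.7 kcal/mol lie eight of ten: this step lies inside that span. The barrier at M06-2X/def2-TZVP with the class's median added came within 0.6 kcal/mol of the barrier at ωB97M-V/def2-TZVP in eight of ten or more of these steps: allow for as much on a next step of the class. For this step the sum is 34.8 kcal/mol and the barrier at ωB97M-V/def2-TZVP 34.7 kcal/mol: 0.1 kcal/mol apart, within the allowance.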